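Question: what barrier does the step `O=C1CC/[N+:4](=[CH:9]/C2CC2)[N-:2]1.C[CH:1]=[O:3]>>C[C@@H:1]1[C@@H:9](C2CC2)[N:4]2CCC(=O)[N:2]2[O:3]1` have at each of three levels of theory, and how far do those values lie from the value at the level of the optimised structures?

In `O=C1CC/[N+:4](=[CH:9]/C2CC2)[N-:2]1`, C9 carries a cyclopropyl group and one hydrogen and is double-bonded to N4. N4 bears the formal positive charge and N2 the formal negative charge. These two nitrogens are neighbours in a five-membered ring, which also holds two methylene groups and a carbonyl group. N4 is bonded to a methylene group of that ring, and N2 to its carbonyl carbon. In `C[CH:1]=[O:3]`, C1 carries a methyl group and one hydrogen and is double-bonded to O3. Two bonds must form, C9-C1 and N2-O3. C9-N4 drops to a single bond, and so does C1-O3. The product `C[C@@H:1]1[C@@H:9](C2CC2)[N:4]2CCC(=O)[N:2]2[O:3]1` holds a second five-membered ring, made of C1, C9, N4, N2 and O3.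

As drawn, from left to right, this step is a 1,3-dipolar cycloaddition of an azomethine imine to a carbonyl group. This way round is one of two ways in which these two partners could add; calculation alone does not settle which way such partners take in an experiment.

The saddle point, which has the endo shape, and the minima on both sides were optimised at B3LYP-D3(BJ)/def2-SVP in gas phase. Every other level here is a single point on those structures. How high is the barrier at the level of the optimised structures? What does each single point give, and how far does it lie from that value?

Unless something else is named, an energy here is an electronic energy at B3LYP-D3(BJ)/def2-SVP in the gas phase and a barrier is counted from the separated molecules. The optimised structures give a 23.6 kcal/mol barrier at B3LYP-D3(BJ)/def2-SVP in the gas phase, in electronic energy, above the separated molecules. For the whole step, the calculation has a reaction energy of 15.2 kcal/mol at B3LYP-D3(BJ)/def2-SVP in the gas phase, in electronic energy, between the separate, relaxed molecules of the two sides.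

The first single point keeps the basis set of the optimisation and comes to a 30.8 kcal/mol barrier at B3LYP/def2-SVP//B3LYP-D3(BJ)/def2-SVP in the gas phase, in electronic energy, above the separated molecules. For the whole step, it comes to a reaction energy of 23.0 kcal/mol at B3LYP/def2-SVP//B3LYP-D3(BJ)/def2-SVP in the gas phase, in electronic energy, between the separate, relaxed molecules of the two sides. With B3LYP-D3(BJ)/def2-SVP as the reference, B3LYP/def2-SVP//B3LYP-D3(BJ)/def2-SVP gives a barrier, counted from the separated molecules, that is 7.2 kcal/mol higher, in electronic energy in the gas phase.

The second single point uses a different functional and a different basis set, and it comes to a 24.2 kcal/mol barrier at PBE0-D3(BJ)/def2-TZVP//B3LYP-D3(BJ)/def2-SVP in the gas phase, in electronic energy, above the separated molecules. For the whole step, it comes to a reaction energy of 13.0 kcal/mol at PBE0-D3(BJ)/def2-TZVP//B3LYP-D3(BJ)/def2-SVP in the gas phase, in electronic energy, between the separate, relaxed molecules of the two sides. With B3LYP-D3(BJ)/def2-SVP as the reference, PBE0-D3(BJ)/def2-TZVP//B3LYP-D3(BJ)/def2-SVP moves the barrier, counted from the separated molecules, by no more than 0.6 kcal/mol, in electronic energy in the gas phase: the two values count as about the same.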